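`COC(=O)[N:2]=[N+:8]=[N-:5].C/[CH:4]=[CH:9]/C=O`

I start with the ring of reacting atoms at the saddle point: five atoms, N2, N8, N5, C4 and C9, in `COC(=O)[N:2]=[N+:8]=[N-:5].C/[CH:4]=[CH:9]/C=O>>COC(=O)[N:2]1[N:8]=[N:5][C@H:4](C)[C@H:9]1C=O`. As drawn, from left to right, this step is a 1,3-dipolar cycloaddition of an azide to an alkene.

I read the structures. N2 carries the ester group. C4 carries the methyl group, and C9 carries the aldehyde group. Two bonds form: N2-C9 and N5-C4. C9-C4 drops to a single bond. N2-N8 drops to a single bond too. The drawn product holds a five-membered ring of N2, N8, N5, C4 and C9. At the saddle point the arrangement is s-cis: the non-reacting carbonyl group on C9 has its oxygen on the same side of its bond to C9 as the double bond C9-C4.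

Now the geometries. The saddle point and the minima on both sides were optimised at B3LYP-D3(BJ)/def2-SVP. Every other level here is a single point on those geometries. So I have three questions. How high is the barrier at the geometry's own level? What does a change of basis set give? What does a change of functional then give?

The setting, unless another is named: electronic energy, B3LYP-D3(BJ)/def2-SVP, the gas phase, with a barrier measured from the separated molecules. I begin at the geometry's own level. The calculation gives a 15.9 kcal/mol barrier above the separated molecules, in electronic energy at B3LYP-D3(BJ)/def2-SVP in the gas phase. I swap the basis set next. That single point yields a 14.7 kcal/mol barrier above the separated molecules, in electronic energy at B3LYP-D3(BJ)/6-31G(d)//B3LYP-D3(BJ)/def2-SVP in the gas phase. I keep that basis set and change the functional. This single point yields a 20.0 kcal/mol barrier above the separated molecules, in electronic energy at M06-2X/6-31G(d)//B3LYP-D3(BJ)/def2-SVP in the gas phase.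

Now I turn to the product side, in the same order. The optimised minima give a reaction energy of -24.2 kcal/mol between the separate, relaxed molecules of the two sides, in electronic energy at B3LYP-D3(BJ)/def2-SVP in the gas phase. The next single point brings a reaction energy of -25.7 kcal/mol between the separate, relaxed molecules of the two sides, in electronic energy at B3LYP-D3(BJ)/6-31G(d)//B3LYP-D3(BJ)/def2-SVP in the gas phase. The last one brings a reaction energy of -31.4 kcal/mol between the separate, relaxed molecules of the two sides, in electronic energy at M06-2X/6-31G(d)//B3LYP-D3(BJ)/def2-SVP in the gas phase.

How far does each barrier stand from the geometry's own level? I keep the order once more and take the basis set change. With B3LYP-D3(BJ)/def2-SVP as the reference, B3LYP-D3(BJ)/6-31G(d)//B3LYP-D3(BJ)/def2-SVP gives a barrier, counted from the separated molecules, that is 1.2 kcal/mol lower, in electronic energy in the gas phase. Then I take the change of functional. With B3LYP-D3(BJ)/def2-SVP as the reference, M06-2X/6-31G(d)//B3LYP-D3(BJ)/def2-SVP gives a barrier, counted from the separated molecules, that is 4.1 kcal/mol higher, in electronic energy in the gas phase. Outside that comparison, ωB97M-V/def2-TZVP, which benchmarks usually find more accurate, gives this step a barrier of 23.4 kcal/mol and a reaction energy of -27.1 kcal/mol on the same geometries.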